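`Fc1ccccc1/[CH:3]=[S+:1]/[O-:2].CS[CH:4]=[CH2:9]>>CS[C@H:4]1[C@H:3](c2ccccc2F)[S:1][O:2][CH2:9]1`

`Fc1cccc(/[CH:3]=[S+:1]/[O-:2])c1.CS[CH:4]=[CH2:9]>>CS[C@@H:4]1[C@@H:3](c2cccc(F)c2)[S:1][O:2][CH2:9]1`

Read from left to right, both reactions drawn here are of one class: each is a 1,3-dipolar cycloaddition of a sulfine (a thiocarbonyl oxide) to an alkene.

The alkene is the same in the 2-fluorophenyl member and the 3-fluorophenyl member: its double bond C4-C9 carries a methylthio group on C4 and ends in a methylene carbon, C9. The dipole in each member is a sulfine. Its central sulfur, S1, bears a formal positive charge and is double-bonded to C3 and single-bonded to O2, which bears a formal negative charge. C3 carries one hydrogen and a fluorophenyl ring. Two bonds form in each reaction: C3-C4 and O2-C9. C3-S1 drops to a single bond, C4-C9 drops to a single bond, and the formal charges on S1 and O2 are gone in the drawn product. Each product is a neutral saturated five-membered ring running through C3, S1, O2, C9 and C4, with the fluorophenyl ring on C3 and the methylthio group on C4. The one group changed is the fluorine on the phenyl ring. In the 2-fluorophenyl member it stands on the ring carbon adjacent to the carbon bonded to C3; in the 3-fluorophenyl member it stands one ring carbon further along. Either way it sits on neither a reacting atom nor an atom next to one.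

One set of geometries, from B3LYP-D3(BJ)/def2-SVP, serves both kinds of energy, and the harmonic frequencies come from there too; either member's barrier starts from the separated molecules; the level B3LYP-D3(BJ)/def2-SVP and the gas phase apply to every barrier here; which barrier is the lower is said only for gaps over 1.0 kcal/mol; the zero-point-corrected energy is the electronic energy plus the zero-point energy of the harmonic vibrations. The members are compared by their exo transition states, and the endo ones are left out. For the 2-fluorophenyl member the barrier in electronic energy is 10.9 kcal/mol, for the 3-fluorophenyl member it is 9.4 kcal/mol: the 3-fluorophenyl member has the lower barrier, by 1.5 kcal/mol. The 2-fluorophenyl member's barrier stands at 12.3 kcal/mol and the 3-fluorophenyl member's at 11.0 kcal/mol in the zero-point-corrected energy; between the two lies a gap of 1.3 kcal/mol, the 3-fluorophenyl member being the lower. Going from electronic energy to the zero-point-corrected energy, the barrier of the 2-fluorophenyl member moves by +1.4 kcal/mol, that of the 3-fluorophenyl member by +1.6 kcal/mol; the gap, the 3-fluorophenyl member's barrier less the 2-fluorophenyl member's, goes from -1.5 kcal/mol to -1.3 kcal/mol: a move of 0.2 kcal/mol. Among 436 counted pairs that 356 reactions of the class form, 1.5 kcal/mol is the median size of a barrier's move and 0.1 kcal/mol that of a gap's; eight of ten gaps move by 0.3 kcal/mol or less; 297 of the pairs have a gap that is called in electronic energy: in the zero-point-corrected energy the order is kept in 288 of these, turned round in none and too close to call in 9; this pair is one of those counted. With a further pair of the class in view, the gap in the zero-point-corrected energy is estimated as the gap in electronic energy, plus or minus 0.3 kcal/mol in eight cases of ten; against a gap's 0.1 kcal/mol, a barrier's own median move is 1.5 kcal/mol: twice as much or more; how true the harmonic treatment is lies outside these numbers. The gap of this pair moves by 0.2 kcal/mol, which lies within the 0.3 kcal/mol that covers eight cases of ten; and the order stands: the lower barrier is the 3-fluorophenyl member's in electronic energy and in the zero-point-corrected energy.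

How often such an estimate holds was counted on some computed cases of the class; for further cases it may hold less often.

Oxidised sulfur needs a larger basis than def2-SVP. On the same geometries the more reliable ωB97M-V/def2-TZVP gives electronic barriers of 22.9 kcal/mol for the 2-fluorophenyl member and 21.5 kcal/mol for the 3-fluorophenyl member.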